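Which bonds are made and which are broken in `C[C@H:8]1[C:1](=[O:6])[CH2:3][CH:5]=[C:9]1Br>>C/[CH:8]=[C:9](\Br)[CH:5]=[CH2:3].[C-:1]#[O+:6]`?

The two bonds to break are C8-C1 and C3-C1, both at the carbonyl carbon C1. As drawn, from left to right, this step is a cheletropic loss of carbon monoxide from a cyclic ketone to a diene. The ring of the reactant has five atoms, C1, C8, C9, C5 and C3, and C1 carries O6 as the ketone oxygen. C8 bears a methyl group and a hydrogen, with its configuration drawn; C9 bears bromine and a double bond to C5; C3 is a methylene group. On the product side, C8-C9 rises to a double bond, C5-C3 rises to a double bond, and C9-C5 drops to a single bond. The diene `[CH2:3]=[CH:5]/[C:9](Br)=[CH:8]/C` is an open chain with methyl on C8, bromine on C9 and a methylene end at C3. The second product, `[C-:1]#[O+:6]`, is carbon monoxide: C1-O6 rises to a triple bond, with a formal negative charge on C1 and a formal positive charge on O6.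

By reaction energy is meant the difference between the separate, relaxed molecules of the two sides; one set of geometries, optimised at B3LYP-D3(BJ)/def2-SVP, serves both levels; all energies are electronic energies in the gas phase. This step's reaction energy reads 27.3 kcal/mol at B3LYP-D3(BJ)/def2-SVP and 21.0 kcal/mol at B3LYP-D3(BJ)/def2-TZVP; the shift is -6.3 kcal/mol. Among the 454 steps counted for this class, the median shift is -6.3 kcal/mol and eight of ten fall between -6.9 kcal/mol and -5.6 kcal/mol; this step is among those counted and lies inside that span. As to a further step of the class, its reaction energy at B3LYP-D3(BJ)/def2-SVP less 6.3 kcal/mol stands for the one at B3LYP-D3(BJ)/def2-TZVP, give or take 0.7 kcal/mol (how far the span above reaches from its median); it is the shift's spread that the margin measures: how near either level comes to the true value is another matter. Worked on this step, 27.3 kcal/mol less 6.3 kcal/mol makes 21.0 kcal/mol: the value at B3LYP-D3(BJ)/def2-TZVP, to the tenth.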